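`O=C(C[N+:5]([B-:2](F)(F)[CH2:9][CH:3]=[CH2:4])=[CH2:1])C(F)(F)F`

Which bonds have to be made and broken here? Find C4-C1, which has to be made, and C9-B2, which has to be broken, in the labelled reaction: `O=C(C[N+:5]([B-:2](F)(F)[CH2:9][CH:3]=[CH2:4])=[CH2:1])C(F)(F)F>>O=C(C[N:5]([B:2](F)F)[CH2:1][CH2:4][CH:3]=[CH2:9])C(F)(F)F`. As drawn, from left to right, this step is a transfer of the allyl group from boron to the imine carbon within the adduct of an allylborane with an imine, over a ring of six, giving an aminoborane.

What do you have on the left? You have a nitrogen, N5, with a formal plus charge, joined by a double bond to the methylene carbon C1. N5 also holds the boron B2, which carries the formal minus charge, and a methylene group that leads to a ketone carbonyl bearing a trifluoromethyl group. And what sits on B2? Two fluorines and the allyl group, attached through its methylene carbon C9, with C3 joined to C9 and a double bond from C3 to the terminal carbon C4.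

Now take the changes one at a time. C4-C1 forms, a new carbon-carbon bond. C9-B2 breaks, and C9 leaves boron. C4-C3 drops to a single bond, C3-C9 rises to a double bond, and N5-C1 drops to a single bond. What do you have on the right? From N5 runs a chain of four carbons, C1, C4, C3 and C9, and C9 is now the terminal carbon of the double bond. B2 has three neighbours, its two fluorines and N5, and you will find no formal charge left in the drawing. At the saddle point of the calculation, the six reacting atoms lie in a boat.

The geometries are those optimised in the gas phase, and a solvent model enters by single-point energies on them; the barriers told here are electronic energies, all at B3LYP-D3(BJ)/def2-SVP; a barrier is counted from the reactant at its lowest located minimum. The barrier of this step is 9.6 kcal/mol in the gas phase, 9.9 kcal/mol in a conductor-like polarizable continuum model of acetonitrile, and the shift is +0.3 kcal/mol. Taking the 192 counted steps of the class together, the median shift of the barrier is +2.0 kcal/mol; eight of ten lie between +1.1 kcal/mol and +3.1 kcal/mol; this step belongs to those counted and lies below that span. Where a further step of this class comes in, the class's rule gives that step's barrier in the conductor-like model of acetonitrile as the one in the gas phase plus 2.0 kcal/mol, in most cases within 1.1 kcal/mol, the farthest that the span runs from its median; the margin tells how well the one medium's barrier can stand in for the other's, nothing on the continuum model's accuracy; the margin of this class is larger than half of its median shift (1.1 kcal/mol against 2.0 kcal/mol): in eight of ten counted steps the barrier shifts the same way, by +1.1 kcal/mol at one end and +3.1 kcal/mol at the other, so the class gives the direction and not the size. For the step at hand, 9.6 kcal/mol plus 2.0 kcal/mol gives 11.6 kcal/mol; computed in the conductor-like model of acetonitrile, the barrier is 9.9 kcal/mol, so that 1.7 kcal/mol lies between the two, outside the margin; without the 2.0 kcal/mol of the rule the gap is 0.3 kcal/mol, the smaller of the two: here the 2.0 kcal/mol takes the estimate further off.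

How often such an estimate holds was counted on some computed cases of the class; for further cases it may hold less often.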